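Let us draw the ring of atoms in which the bonds change, six reacting atoms at the saddle point, and walk around it. We start from `C=[CH:4][CH:1](C(C)[C:7](O)=[O:5])[OH:2]`. C1 bears the hydroxyl group O2-H2 and the vinyl carbon C4. The methyl-bearing carbon links C1 to the acid carbon C7, and C7 is doubly bonded to O5. Going round, H2 leaves O2, so O2-H2 breaks, and O5-H2 forms. The vinyl group changes its seat: C1-C4 breaks and C7-C4 forms. What remains is bookkeeping on the two carbon-oxygen bonds: C1-O2 rises to a double bond, and C7-O5 drops to a single bond. The result is `C=[CH:4][C:7](O)(C(C)[CH:1]=[O:2])[OH:5]`, an aldehyde at C1 and two hydroxyl groups on C7 next to the vinyl group.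

All of this we read from the drawings. The geometries, the saddle point and the minima on both sides, come from B3LYP-D3(BJ)/def2-SVP; each of the other levels is a single point on them. Two questions go on the board. How high is the barrier of this step at the geometry's own level? And what do the two other levels make of the same saddle point?

Before any number, the convention: what follows is electronic energy at B3LYP-D3(BJ)/def2-SVP in the gas phase wherever nothing else is named, with each barrier counted from the minimum at the reactant end of the path.

For the climb itself, on the geometries optimised at B3LYP-D3(BJ)/def2-SVP, the saddle point's and those of the minima on both sides, the barrier in electronic energy above the minimum at the reactant end of the path in the gas phase comes to 69.9 kcal/mol at B3LYP-D3(BJ)/def2-SVP, 74.5 kcal/mol at M06-2X/def2-TZVP and 74.5 kcal/mol at ωB97M-V/def2-TZVP.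

Now the energy between the two ends. At the geometry's own level we have an 18.7 kcal/mol reaction energy in electronic energy between the minima at the two ends of the path at B3LYP-D3(BJ)/def2-SVP in the gas phase. Next on the board comes a 17.7 kcal/mol reaction energy in electronic energy between the minima at the two ends of the path at M06-2X/def2-TZVP//B3LYP-D3(BJ)/def2-SVP in the gas phase. The third entry is a 17.9 kcal/mol reaction energy in electronic energy between the minima at the two ends of the path at ωB97M-V/def2-TZVP//B3LYP-D3(BJ)/def2-SVP in the gas phase.

Then the shifts in the barrier, in the same order of levels. In electronic energy in the gas phase, the change from B3LYP-D3(BJ)/def2-SVP to M06-2X/def2-TZVP//B3LYP-D3(BJ)/def2-SVP raises the barrier, counted from the minimum at the reactant end of the path, by 4.6 kcal/mol. In electronic energy in the gas phase, the change from B3LYP-D3(BJ)/def2-SVP to ωB97M-V/def2-TZVP//B3LYP-D3(BJ)/def2-SVP raises the barrier, counted from the minimum at the reactant end of the path, by 4.7 kcal/mol.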